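The two partners are `O=[CH:7]O` and `[H]/[N:4]=[CH:6]/[N:3]=[C:1]=C`, and the product is `C=[C:1](/[N:3]=[CH:6]\[NH2:4])[C:7](=O)O`. In the first, C7 carries a carbonyl oxygen, a hydroxyl group and the hydrogen H7. In the second, C1 is the middle carbon of a cumulated unit: on one side it is doubly bonded to a terminal methylene carbon, on the other to N3. N3 is joined to C6, and C6 is doubly bonded to N4, which bears one hydrogen of its own. As drawn, two bonds form, C7-C1 and N4-H7, and one bond, C7-H7, breaks. In the drawn product N4-C6 drops to a single bond, C6-N3 rises to a double bond, and C1-N3 drops to a single bond. The reacting atoms H7, N4, C6, N3, C1 and C7 form a ring of six atoms at the transition state.

What would one expect from these structures alone? The forecaster reasoned that the bond from C7 to its hydrogen is strong and that a carbon left behind with anionic character is a reluctant species. It reasoned that the hydrogen transfer should therefore carry the climb, with the carbon-carbon contact still open at the top. The forecaster expected C7-H7 to give way ahead of the making of N4-H7, with the second expected to come close behind as the hydrogen crosses. The closing of the carbon-carbon bond was expected only beyond the saddle point, so that the path would show a distinct second phase. The forecaster judged that the transition state should stand midway in the bond changes. It also committed to a value for the barrier, which it expected to reflect the cost of loosening the hydrogen from C7.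

Two conventions are needed for following the path: bond orders are Wiberg bond orders in the IAO basis, and the level is B3LYP-D3(BJ)/def2-SVP in the gas phase and the energies are given in electronic energy, unless something else is named; a barrier is counted from the complex of the two partners.

On the reactant side the thing to look at is where H7 stands between C7 and N4, and how distant C7 is from C1. In the calculation, 24% into the stretch of the path in which the bonds change, the electronic energy at B3LYP-D3(BJ)/def2-SVP in the gas phase stands at 22.7 kcal/mol above the complex of the two partners; C7-C1 is 2.39 Å long (bond order 0.07), N4-H7 is 1.64 Å long (0.12), C7-H7 is 1.12 Å long (0.75).

Where is the top of the climb? On the location, the blind forecast that the transition state would be central holds: judged by how far the bond changes have come, the transition state is central. The height at that place comes out as a barrier of 32.4 kcal/mol in electronic energy above the complex of the two partners at B3LYP-D3(BJ)/def2-SVP in the gas phase. A single-point refinement on the same geometry gives a barrier of 37.3 kcal/mol in electronic energy above the complex of the two partners at ωB97M-V/def2-TZVP//B3LYP-D3(BJ)/def2-SVP in the gas phase. Set against the computed height, the blind forecast of 30.0 kcal/mol for the barrier in electronic energy above the complex of the two partners at B3LYP-D3(BJ)/def2-SVP in the gas phase was 2.4 kcal/mol too low.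

Do the two bonds to H7 change one after the other? The blind forecast that C7-H7 would change before N4-H7 along the path stays open: the calculation does not settle it. Concerning the form of the path as a whole, the forecast that the path would run in two stages does not hold: the path has a single stage.

What remains is the product end, where the question is whether H7 has settled on N4 and what separation is left between C7 and C1. There, 99% into the stretch of the path in which the bonds change, the electronic energy at B3LYP-D3(BJ)/def2-SVP in the gas phase stands at 11.3 kcal/mol below the complex of the two partners; C7-C1 is 1.82 Å long (bond order 0.79), N4-H7 is 1.02 Å long (0.88), C7-H7 is 2.17 Å long (0.01).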